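Bonds to keep straight in `CO[C:5]1=[CH:6][CH:1]=[CH:2]C1.O=C[C:4](Br)=[CH2:8]>>CO[C@@:5]12C[C@@H:2]([CH:1]=[CH:6]1)[C@:4](Br)(C=O)[CH2:8]2`: C5-C8 forms, C2-C4 forms, C5-C6 drops to a single bond, C1-C2 drops to a single bond, C8-C4 drops to a single bond, and C6-C1 rises to a double bond. As drawn, from left to right, this step is a Diels-Alder reaction. The diene is `CO[C:5]1=[CH:6][CH:1]=[CH:2]C1`, a cyclopentadiene ring: the chain C5, C6, C1, C2 holds both ring double bonds, and one unlabelled ring methylene links C2 back to C5. Its two ends are C5 and C2. C5 bears a methoxy group and no hydrogen, while C2 bears one hydrogen. The partner is `O=C[C:4](Br)=[CH2:8]`, three carbons and one oxygen, with bromine as the remaining heavy atom. Its reacting double bond is C8-C4. C4 bears the bromine and a formyl group; C8 is a bare methylene end with two hydrogens. Note the pairing in the labels: the methoxy carbon C5 meets the methylene end C8, and the ring carbon C2 meets C4, the carbon with bromine and formyl on it. At the saddle point the reacting atoms form a ring of six atoms, and the shape is exo, with the formyl group s-cis to the reacting C8-C4 double bond. The product is `CO[C@@:5]12C[C@@H:2]([CH:1]=[CH:6]1)[C@:4](Br)(C=O)[CH2:8]2`, a bicycle. Its new six-membered ring runs C5, C6, C1, C2, C4, C8, and the old ring methylene now bridges C5 and C2. C5 keeps its methoxy group at one bridgehead, C2 keeps its hydrogen at the other, and C4 is a fully substituted carbon holding bromine and formyl.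
Barriers from the separated molecules, in electronic energy, in the gas phase, on geometries optimised at B3LYP-D3(BJ)/def2-SVP. 12.2 kcal/mol at M06-2X/def2-TZVP, 12.3 kcal/mol at ωB97M-V/def2-TZVP: this step's barrier moves by +0.1 kcal/mol between the two. The 3,831 steps of its class computed alike show +0.7 kcal/mol in the median for that change, eight of ten between -0.2 kcal/mol and +1.2 kcal/mol: this step lies inside that span. A next step of this class computed alike: its barrier at M06-2X/def2-TZVP plus the class's median, give or take 0.9 kcal/mol, is what to expect at ωB97M-V/def2-TZVP: it held in eight of ten or more of these steps. On this step itself 12.2 kcal/mol with the median added gives 12.9 kcal/mol, 0.6 kcal/mol from the 12.3 kcal/mol at ωB97M-V/def2-TZVP: within that allowance.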